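The opening thought on seeing `COC(=O)[N:3]=[N+:1]=[N-:8].CCO[CH:5]=[C:7](C)C>>CCO[C@H:5]1[N:8]=[N:1][N:3](C(=O)OC)[C:7]1(C)C` goes to the ester group on N3 and the ethoxy group on C5. The step drawn here, read from left to right, is a 1,3-dipolar cycloaddition of an azide to an alkene. Partner A is `COC(=O)[N:3]=[N+:1]=[N-:8]`, which bears N1, N3 and N8, and partner B is `CCO[CH:5]=[C:7](C)C`, which bears C5 and C7. In the drawn product, N3-C7 and N8-C5 are new bonds, and they close a five-membered ring. N3-N1 and C7-C5, drawn double on the left, drop to a single bond on the right. The ester group stays on N3, the ethoxy group stays on C5, and C7 keeps its two methyl groups.

The forecaster reasoned that the ester group would drain electron density from the nitrogen chain and, mistakenly, that this would make N3 the electrophilic end of the dipole; in an azide that end is the terminal nitrogen, N8. It reasoned that the oxygen lone pair of the ethoxy group would push density onto C7 and leave C5 as the site for positive charge. On that mistaken view of the azide, the forecaster expected a polar match of the two molecules, with donation from C7 into the empty orbital that it took to be centred on N3. The forecaster expected N3-C7 to be the shorter of the two forming bonds at the transition state, and it expected N8-C5 to stay long. The forecaster reasoned that the two methyl groups on C7 would help the polar interaction and also hinder the approach of N3. It concluded that these effects would roughly cancel and that the barrier should be that of an activated azide meeting an electron-rich alkene. The forecaster judged that the transition state would be central, since N3-C7 would be substantially formed while N8-C5 would be barely begun.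

Now to the calculation, where the path runs in one stage. How long are the two forming bonds at the saddle point? The optimised structure has N3-C7 at 2.21 Å at the transition state. The forecast of 2.05 Å for N3-C7 turned out 0.16 Å too short. The partner bond on the other side of the ring comes out with N8-C5 at 2.19 Å. The forecast of 2.65 Å for N8-C5 turned out 0.46 Å too long. Side by side, N3-C7 at the transition state, 2.21 Å, and N8-C5, 2.19 Å, are about the same. In the ring of the product the path ends with N3-C7 at 1.48 Å at the product end of the path and N8-C5 at 1.49 Å.

What of the frontier orbitals of the separate molecules? Here the gap from the HOMO of partner B to the LUMO of partner A at B3LYP-D3(BJ)/def2-SVP, 4.1 eV, is smaller than the gap from the HOMO of partner A to the LUMO of partner B at B3LYP-D3(BJ)/def2-SVP, 9.1 eV.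

The energies come next. Unless the sentence names something else, read every energy as electronic energy at ωB97M-V/def2-TZVP on geometries from B3LYP-D3(BJ)/def2-SVP in the gas phase and every barrier as measured from the separated molecules. For the step from end to end the calculation has a reaction energy that comes to -33.1 kcal/mol in electronic energy between the separate, relaxed molecules of the two sides at ωB97M-V/def2-TZVP//B3LYP-D3(BJ)/def2-SVP in the gas phase. On the deformation of the two molecules at the saddle point, the electronic distortion energy of partner B at B3LYP-D3(BJ)/def2-SVP in the gas phase, 9.1 kcal/mol, is smaller than that of partner A, 26.5 kcal/mol. Next comes an electronic interaction energy of -22.2 kcal/mol between the two distorted partners at the transition state at B3LYP-D3(BJ)/def2-SVP in the gas phase.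

How high is the climb? A first figure is a 13.3 kcal/mol barrier in electronic energy above the separated molecules at B3LYP-D3(BJ)/def2-SVP in the gas phase. The figure for comparison is a 21.8 kcal/mol barrier in electronic energy above the separated molecules at ωB97M-V/def2-TZVP//B3LYP-D3(BJ)/def2-SVP in the gas phase. The blind forecast of 17.0 kcal/mol for the barrier in electronic energy above the separated molecules at ωB97M-V/def2-TZVP//B3LYP-D3(BJ)/def2-SVP in the gas phase turned out 4.8 kcal/mol too low.

There remains the look of the saddle point itself. By bond order is meant the Wiberg bond order in the IAO basis, at B3LYP-D3(BJ)/def2-SVP. The two forming bonds show an N3-C7 bond order of 0.26 at the transition state and an N8-C5 bond order of 0.33. Within the two partners the calculation has an N3-N1 bond order of 1.33, a C7-C5 bond order of 1.43 and an N1-N8 bond order of 2.10. How far have the forming bonds come on the way to the product? N3-C7 stands at 28% of its change in bond order, and N8-C5 stands at 35% of its change in bond order. On average the two forming bonds stand at 31% of their change in bond order. The blind forecast that the transition state would be central does not hold: the transition state is early.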